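Which bonds have to be made and broken in `C/[CH:3]=[CH:9]/[CH:2]=[CH:5]/Cl.C[N:8]=[O:7]>>C[C@H:3]1[CH:9]=[CH:2][C@@H:5](Cl)[N:8](C)[O:7]1`?

As drawn, from left to right, this step is a hetero-Diels-Alder reaction of a diene with a heterodienophile.

Two new single bonds form: C5-N8 and C3-O7. As drawn, no bond breaks; four bonds change their order. C5-C2 drops to a single bond, and so does C9-C3. C2-C9 rises to a double bond. N8-O7 drops to a single bond.

What are the two molecules? The diene `C/[CH:3]=[CH:9]/[CH:2]=[CH:5]/Cl` has two double bonds, C9-C3 and C5-C2, joined through C2-C9, and each is drawn trans. The heterodienophile `C[N:8]=[O:7]` is nitrosomethane, with a double bond between N8 and O7.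

What sits at the reacting atoms? C3 bears a methyl group and one hydrogen. C5 bears a chlorine atom and one hydrogen. C9 and C2 each bear one hydrogen. N8 carries a methyl group, and O7 carries no substituent.

Which end of the diene meets which end of the heterodienophile? The carbon with the chlorine atom, C5, is joined to nitrogen, and the carbon with the methyl group, C3, is joined to oxygen.

What is new in the product `C[C@H:3]1[CH:9]=[CH:2][C@@H:5](Cl)[N:8](C)[O:7]1`? It has a ring of six atoms, in the sequence O7, C3, C9, C2, C5, N8, and the ring holds the double bond C2-C9. C3 now bears its methyl group, one hydrogen and O7. C5 now bears its chlorine atom, one hydrogen and N8. Both carbons are stereocentres, with the configurations as drawn. N8 now has three single bonds: to its methyl group, to C5 and to O7.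

Geometries from B3LYP-D3(BJ)/def2-SVP; on them electronic energies in the gas phase, barriers from the separated molecules. The transition state computed for this step is the exo one.

The barrier of this step: 20.3 kcal/mol at M06-2X/def2-TZVP; 20.2 kcal/mol at ωB97M-V/def2-TZVP; the move, -0.1 kcal/mol.

The class's own record, 638 steps computed alike: a median move of -0.2 kcal/mol, eight of ten from -1.2 kcal/mol to +0.8 kcal/mol: this step lies inside that span.

A small median move, -0.2 kcal/mol: on a next step of this class computed alike allow for 1.0 kcal/mol around the barrier at M06-2X/def2-TZVP with the median added: so near the sum came to the barrier at ωB97M-V/def2-TZVP in eight of ten or more of these steps.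

This step's own sum, 20.1 kcal/mol, misses its barrier at ωB97M-V/def2-TZVP by 0.1 kcal/mol: within the allowance.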